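Look at the reaction as drawn, `C/[N+:5]([CH2-:7])=[CH:6]/[C:1](C)=O.OC[C:9]#[CH:4]>>C[N:5]1[CH2:7][CH:4]=[C:9](CO)[C@@H:6]1[C:1](C)=O`, and start with what sits on the reacting atoms. C6 carries an acetyl group and is double-bonded to N5, which bears a methyl group and a positive charge. C7 is a methylene end with a negative charge, joined to N5. On the other partner, C4 is the terminal alkyne carbon with its hydrogen, and C9 carries a hydroxymethyl group. What has to happen? C6-C9 forms, and C7-C4 forms. The product as drawn holds a five-membered ring. As drawn, from left to right, this step is a 1,3-dipolar cycloaddition of an azomethine ylide to an alkyne.

How high should the climb be? The forecaster reasoned that the acetyl group would stabilise the ylide and lower its highest occupied orbital. The forecaster judged the alkyne unactivated, and it expected a moderate frontier orbital match. It expected a barrier a bit higher than for a bare ylide meeting an electron-poor partner. The forecaster argued that azomethine ylides were still reactive dipoles with small distortion energies. And how far down should the product lie? The forecaster reasoned that the step would convert the alkyne pi bond and the ylide pi system into two sigma bonds. It expected relief of the charge separation to make the step strongly exothermic, and it expected the acetyl stabilisation to trim that somewhat.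

Now turn to the calculation, and unless the sentence names something else, read every energy as electronic energy at ωB97M-V/def2-TZVP on geometries from B3LYP-D3(BJ)/def2-SVP in the gas phase and every barrier as measured from the separated molecules. The saddle point stands at a 4.5 kcal/mol barrier above the separated molecules, in electronic energy at ωB97M-V/def2-TZVP//B3LYP-D3(BJ)/def2-SVP in the gas phase. The blind forecast of 13.0 kcal/mol for the barrier in electronic energy above the separated molecules at ωB97M-V/def2-TZVP//B3LYP-D3(BJ)/def2-SVP in the gas phase came out 8.5 kcal/mol too high.

What else can you call that same saddle point? Zero-point energy is the vibrational energy that a molecule keeps even at absolute zero. Include it and you read a 5.6 kcal/mol barrier above the separated molecules, in electronic energy with zero-point energy at ωB97M-V/def2-TZVP//B3LYP-D3(BJ)/def2-SVP in the gas phase. Enthalpy brings a 5.1 kcal/mol barrier above the separated molecules, in enthalpy at ωB97M-V/def2-TZVP//B3LYP-D3(BJ)/def2-SVP in the gas phase. The next kind of energy offers an 18.1 kcal/mol barrier above the separated molecules, in free energy (harmonic, 1 atm) at ωB97M-V/def2-TZVP//B3LYP-D3(BJ)/def2-SVP in the gas phase. For the low modes you get an 18.4 kcal/mol barrier above the separated molecules, in free energy (low modes after Grimme, 1 atm) at ωB97M-V/def2-TZVP//B3LYP-D3(BJ)/def2-SVP in the gas phase. What about the standard state? You meet a 16.2 kcal/mol barrier above the separated molecules, in free energy (harmonic, 1 M) at ωB97M-V/def2-TZVP//B3LYP-D3(BJ)/def2-SVP in the gas phase. Beside it stands a 16.5 kcal/mol barrier above the separated molecules, in free energy (low modes after Grimme, 1 M) at ωB97M-V/def2-TZVP//B3LYP-D3(BJ)/def2-SVP in the gas phase.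

Where does the count begin? Everything so far starts from the separated molecules. The partners also offer a second zero, with a 10.2 kcal/mol barrier above the complex of the two partners, in electronic energy at ωB97M-V/def2-TZVP//B3LYP-D3(BJ)/def2-SVP in the gas phase. That zero also carries an 11.9 kcal/mol barrier above the complex of the two partners, in free energy (low modes after Grimme, 1 atm) at ωB97M-V/def2-TZVP//B3LYP-D3(BJ)/def2-SVP in the gas phase.

Where does the step lead? The calculation finds a reaction energy that comes to -67.1 kcal/mol between the minima at the two ends of the path, in electronic energy at ωB97M-V/def2-TZVP//B3LYP-D3(BJ)/def2-SVP in the gas phase. You also meet a reaction energy that comes to -63.4 kcal/mol between the minima at the two ends of the path, in electronic energy at B3LYP-D3(BJ)/def2-SVP in the gas phase. The last entry is a reaction energy that comes to -75.7 kcal/mol between the separate, relaxed molecules of the two sides, in electronic energy at ωB97M-V/def2-TZVP//B3LYP-D3(BJ)/def2-SVP in the gas phase. The blind forecast of -58.0 kcal/mol for the reaction energy in electronic energy between the separate, relaxed molecules of the two sides at ωB97M-V/def2-TZVP//B3LYP-D3(BJ)/def2-SVP in the gas phase came out 17.7 kcal/mol too high.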